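`C[Si:3]Cl.C[SiH:2](C)C1CCC1`

Let us begin with what sits on the two silicon atoms. Si3 carries a methyl group and a chlorine atom, and those are its only two substituents, so it has no hydrogen of its own on the left of the arrow. Si2 carries two methyl groups, a cyclobutyl group and H2. The cyclobutyl group is a ring of four carbons, and it comes through the arrow untouched. Written out in full, the step is `C[Si:3]Cl.C[SiH:2](C)C1CCC1>>C[Si@@H:3](Cl)[Si:2](C)(C)C1CCC1`.

The step drawn here, read from left to right, is an insertion of a silylene into the Si-H bond of a hydrosilane. The silylene in this step bears a chlorine atom on its silicon.

Reading the labels across the arrow, three atoms carry the whole change: Si3, Si2 and H2. Si3-Si2 forms, Si3-H2 forms, and Si2-H2 breaks. H2 is the atom to watch: it starts on Si2 and is bonded to Si3 in the drawn product. The chlorine atom and the methyl group stay on Si3, and the two methyl groups and the cyclobutyl group stay on Si2. In the drawn product Si3 bears four different groups: the methyl group, the chlorine atom, the former H2 and Si2, and the drawing marks its configuration. The open matters concern energy and place, and we take them one at a time as we walk from the left of the arrow to the right.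

For the energies, here the level is B3LYP-D3(BJ)/def2-SVP in the gas phase, energies are told in electronic energy and a barrier is measured from the complex of the two partners, save where something else is named. For the bonds, bond orders are Wiberg bond orders in the IAO basis. The path runs in one stage.

What do Si3-Si2, Si3-H2 and Si2-H2 look like partway along the path? Once 50% of the stretch of the path in which the bonds change lies behind, the electronic energy at B3LYP-D3(BJ)/def2-SVP in the gas phase has come to 10.5 kcal/mol above the complex of the two partners; Si3-Si2 measures 2.51 Å (bond order 0.45), Si3-H2 measures 1.71 Å (0.50), Si2-H2 measures 1.65 Å (0.43).

Where does the transition state lie? 61% of the stretch of the path in which the bonds change lies before the transition state.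

How high is it? The calculation gives an 11.4 kcal/mol barrier in electronic energy above the complex of the two partners at B3LYP-D3(BJ)/def2-SVP in the gas phase. Beside it stands a 7.6 kcal/mol barrier in electronic energy above the complex of the two partners at ωB97M-V/def2-TZVP//B3LYP-D3(BJ)/def2-SVP in the gas phase.

How far have the three bonds come at that saddle point? Early or late is judged here by the bond orders: on average the three forming and breaking bonds have come 56% of their way at the transition state (early under 40%, late over 60%), which makes it central; the place on the way, in per cent of the stretch, is a second measure.

Next we return to Si3-Si2, Si3-H2 and Si2-H2, and once 99% of the stretch of the path in which the bonds change lies behind, the electronic energy at B3LYP-D3(BJ)/def2-SVP in the gas phase has come to 2.5 kcal/mol below the complex of the two partners; Si3-Si2 measures 2.35 Å (bond order 0.86), Si3-H2 measures 1.54 Å (0.88), Si2-H2 measures 2.43 Å (0.03).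

The point at 99% of that stretch is not the path's end: its energy stands 32.9 kcal/mol above the minimum at the product end of the path. The step as a whole has a -35.4 kcal/mol reaction energy in electronic energy between the minima at the two ends of the path at B3LYP-D3(BJ)/def2-SVP in the gas phase.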